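Start with what sits on the reacting atoms, and keep the drawing in front of you: `CC(=O)c1ccc(-[c:9]2[n:5][n:7][cH:11][n:1][n:4]2)cc1.[CH:6]#[CH:3]>>CC(=O)c1ccc([C@:9]23[N:5]=[N:7][C@H:11]([N:1]=[N:4]2)[CH:3]=[CH:6]3)cc1`. C9 belongs to a six-membered ring with four nitrogens and carries the acetylphenyl group. C11, across the ring, carries just a hydrogen. On the alkyne, C6 and C3 each carry one hydrogen.

As drawn, from left to right, this step is a Diels-Alder reaction of an azine with an alkyne.

Which bonds must form? C9-C6 and C11-C3 are the two new bonds. As drawn, C6-C3 ends up a double bond, while N4-N1 and N5-N7 each rise to a double bond.

What would you predict from the structures alone? The forecaster reasoned that the ring would pay for giving up its stabilization. It thought the four ring nitrogens would give a low-lying empty orbital. It expected the acetylphenyl group on C9 to lower that orbital further and trim the barrier. Acetylene was thought to be a poor nucleophile, but tiny enough for an easy approach. For the overall step, the forecaster expected two new carbon-carbon bonds and the loss of the triple bond to release more energy than the ring and the bicyclic cage would cost. It concluded that the step would run clearly downhill.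

So how high is the barrier? That depends on what you mean by the word, so fix the convention now. The setting, unless another is named: electronic energy, ωB97M-V/def2-TZVP//B3LYP-D3(BJ)/def2-SVP, the gas phase, with a barrier measured from the separated molecules.

In that setting the calculation finds a 17.1 kcal/mol barrier in electronic energy above the separated molecules at ωB97M-V/def2-TZVP//B3LYP-D3(BJ)/def2-SVP in the gas phase. The blind forecast of 18.0 kcal/mol for the barrier in electronic energy above the separated molecules at ωB97M-V/def2-TZVP//B3LYP-D3(BJ)/def2-SVP in the gas phase lies 0.9 kcal/mol over the calculated value and counts as a hit.

Now walk through the kinds of energy. Bring in zero-point energy and you arrive at an 18.1 kcal/mol barrier in electronic energy with zero-point energy above the separated molecules at ωB97M-V/def2-TZVP//B3LYP-D3(BJ)/def2-SVP in the gas phase.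

The enthalpy of activation is the enthalpy of the saddle point minus that of the separated molecules, where each enthalpy is the electronic energy plus zero-point energy, thermal energy and the pressure-volume term.

Here you find a 17.1 kcal/mol barrier in enthalpy above the separated molecules at ωB97M-V/def2-TZVP//B3LYP-D3(BJ)/def2-SVP in the gas phase. The barrier, counted from the separated molecules, moves by 0.0 kcal/mol when enthalpy takes the place of electronic energy at B3LYP-D3(BJ)/def2-SVP in the gas phase: the two values count as about the same.

And free energy? The calculation yields a 28.9 kcal/mol barrier in free energy (harmonic, 1 atm) above the separated molecules at ωB97M-V/def2-TZVP//B3LYP-D3(BJ)/def2-SVP in the gas phase. Seen as a shift, the barrier, counted from the separated molecules, rises by 11.8 kcal/mol when free energy (harmonic, 1 atm) takes the place of electronic energy at B3LYP-D3(BJ)/def2-SVP in the gas phase.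

Change the treatment of the low modes and you reach a 29.0 kcal/mol barrier in free energy (low modes after Grimme, 1 atm) above the separated molecules at ωB97M-V/def2-TZVP//B3LYP-D3(BJ)/def2-SVP in the gas phase.

What about the standard state? The harmonic treatment then gives a 27.0 kcal/mol barrier in free energy (harmonic, 1 M) above the separated molecules at ωB97M-V/def2-TZVP//B3LYP-D3(BJ)/def2-SVP in the gas phase. The treatment of the low modes gives a 27.1 kcal/mol barrier in free energy (low modes after Grimme, 1 M) above the separated molecules at ωB97M-V/def2-TZVP//B3LYP-D3(BJ)/def2-SVP in the gas phase.

Where does the step lead? The path ends with a -32.7 kcal/mol reaction energy in electronic energy between the minima at the two ends of the path at B3LYP-D3(BJ)/def2-SVP in the gas phase. Next comes a -34.7 kcal/mol reaction energy in electronic energy between the minima at the two ends of the path at ωB97M-V/def2-TZVP//B3LYP-D3(BJ)/def2-SVP in the gas phase. The free molecules show a -38.4 kcal/mol reaction energy in electronic energy between the separate, relaxed molecules of the two sides at ωB97M-V/def2-TZVP//B3LYP-D3(BJ)/def2-SVP in the gas phase. The blind forecast of -28.0 kcal/mol for the reaction energy in electronic energy between the separate, relaxed molecules of the two sides at ωB97M-V/def2-TZVP//B3LYP-D3(BJ)/def2-SVP in the gas phase lies 10.4 kcal/mol over the calculated value.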